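The drawn reaction `[CH:9]#[N+:3][CH2-:4].C[Si](C)(C)[C:8]#[CH:5]>>C[Si](C)(C)[C:8]1=[CH:5][CH:9]=[N:3][CH2:4]1`, taken from the trimethylsilyl member, names the bonds at stake: the new bond C9-C5 forms, the new bond C4-C8 forms, and no bond is drawn as breaking. C5-C8, a triple bond in `C#C[Si](C)(C)C`, is a double bond in the product, and N3-C9 likewise goes from a triple to a double bond. The product `C[Si](C)(C)C1=CC=NC1` holds a five-membered ring that contains one nitrogen.

Every member starts from the same partner `[CH:9]#[N+:3][CH2-:4]`. In it N3 carries the formal positive charge, C4 carries the formal negative charge, and C9 is joined to N3 by a triple bond. The other partner is a terminal alkyne in which C5 bears hydrogen and C8 bears the group that varies. The variation therefore stands directly on a reacting atom. As drawn, the members fall into three groups by the atom that joins the varied group to C8. In the trimethylsilyl member that atom is silicon. In the tert-butyl member, `C#CC(C)(C)C`, it is a carbon carrying three methyl groups. In `C#Cc1ccc([N+](=O)[O-])cc1`, `C#Cc1ccc(C(F)(F)F)cc1` and `C#Cc1ccc(F)cc1`, the 4-nitrophenyl, 4-(trifluoromethyl)phenyl and 4-fluorophenyl members, it is a carbon of a benzene ring, and the nitro, trifluoromethyl or fluoro group stands opposite that carbon on the ring.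

How high is the climb to the transition state in each member, and what else changes along with it? Energies are given in electronic energy at ωB97M-V/def2-TZVP//B3LYP-D3(BJ)/def2-SVP in the gas phase and a barrier is counted from the separated molecules, unless something else is named. The calculation places the five members in rising order of the barrier in electronic energy above the separated molecules at ωB97M-V/def2-TZVP//B3LYP-D3(BJ)/def2-SVP in the gas phase: the trimethylsilyl member, 7.2 kcal/mol, and the 4-nitrophenyl member, 7.3 kcal/mol, and the 4-(trifluoromethyl)phenyl member, 7.8 kcal/mol, about the same; the 4-fluorophenyl member, 9.2 kcal/mol; the tert-butyl member, 11.4 kcal/mol.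

The next questions concern the transition state itself. Bond orders are Wiberg bond orders in the IAO basis and charges are IAO charges, at B3LYP-D3(BJ)/def2-SVP. The transition state is early in all five members. What charge does the atom bearing the varied group carry there? For that atom the members stand in rising order of the charge on C8 at the transition state: the trimethylsilyl member, -0.38 e; the tert-butyl member, -0.09 e, and the 4-(trifluoromethyl)phenyl member, -0.08 e, and the 4-fluorophenyl member, -0.08 e, and the 4-nitrophenyl member, -0.08 e, about the same. What of its neighbour, the carbon bearing hydrogen? There the members stand in rising order of the charge on C5 at the transition state: the tert-butyl member, -0.24 e; the 4-fluorophenyl member, -0.21 e, and the 4-(trifluoromethyl)phenyl member, -0.20 e, and the 4-nitrophenyl member, -0.19 e, and the trimethylsilyl member, -0.19 e, about the same.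

How far apart are the atoms of the two new bonds at this point? The optimised structures have lengths of 2.35 Å for C9-C5 and 2.60 Å for C4-C8 at the transition state of the trimethylsilyl member, lengths of 2.28 Å for C9-C5 and 2.69 Å for C4-C8 at the transition state of the 4-nitrophenyl member and lengths of 2.31 Å for C9-C5 and 2.61 Å for C4-C8 at the transition state of the 4-(trifluoromethyl)phenyl member. The remaining two members show lengths of 2.39 Å for C9-C5 and 2.57 Å for C4-C8 at the transition state of the tert-butyl member and lengths of 2.33 Å for C9-C5 and 2.55 Å for C4-C8 at the transition state of the 4-fluorophenyl member. For two members the calculation sets the new bonds against each other: C9-C5 and C4-C8 are about equally far along at the transition state of the tert-butyl member, and at the transition state of the trimethylsilyl member, C9-C5 and C4-C8 are about equally far along.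

Does the C9-C5 distance at the transition state go along with the barrier?

Among the five members, in every pair that differs in both, the lower barrier in electronic energy above the separated molecules at ωB97M-V/def2-TZVP//B3LYP-D3(BJ)/def2-SVP in the gas phase goes with the shorter C9-C5 distance at the transition state; in two further pairs the barrier differs though that distance does not.

Now the C4-C8 distance.

Among the five members, in every pair that differs in both, the lower barrier in electronic energy above the separated molecules at ωB97M-V/def2-TZVP//B3LYP-D3(BJ)/def2-SVP in the gas phase goes with the longer C4-C8 distance at the transition state; in two further pairs the barrier differs though that distance does not.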